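Which bonds have to be made and broken in `Brc1ccc(-c2cc[c:6]([N:2]=[N+:7]=[N-:8])[n:5]c2)cc1>>Brc1ccc(-c2cc[c:6]3[n:2][n:7][n:8][n:5]3c2)cc1`?

The step drawn here, read from left to right, is an azide-tetrazole ring closure.

The product side holds one bond that the reactant side lacks, N5-N8, and the drawing shows no bond broken. C6-N2, a single bond on the left, gains double-bond character on the right.

What is the molecule on the left? It is a pyridine ring with N5 as its ring nitrogen. C6 stands next to N5 and carries the azide group, a chain of three nitrogens in the sequence N2, N7, N8, joined to C6 through N2. N7 bears a formal positive charge and N8 a formal negative charge. The ring carbon para to C6 bears a phenyl ring, and that phenyl ring has a bromine para to the link between the two rings.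

What stands at the two atoms of the new bond? N8 is the open end of the chain, with N7 as its one neighbour. N5 has two neighbours on the left, C6 and a ring carbon bearing one hydrogen, and it carries no substituent.

What is the molecule on the right? It is a fused bicycle with no formal charges. Its new five-membered ring holds four nitrogens and one carbon, and it shares C6 and N5 with the six-membered ring. N8 now has two neighbours, N7 and N5, and N5 has three.

The geometries come from B3LYP-D3(BJ)/def2-SVP and stay the same at both levels; each reaction energy is taken between the reactant and the product, each at its lowest located minimum; the comparison is of electronic energies in the gas phase.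

The reaction energy of this step is 1.9 kcal/mol at B3LYP-D3(BJ)/def2-SVP, -4.0 kcal/mol at ωB97M-V/def2-TZVP: the reaction energy shifts by -5.9 kcal/mol; the reaction energy's sign turns between the two levels.

Among the 401 steps counted for this class, the median shift is -5.7 kcal/mol and eight of ten fall between -6.2 kcal/mol and -5.1 kcal/mol; this step is among those counted and lies inside that span.

As to a further step of the class, take 5.7 kcal/mol off the value at B3LYP-D3(BJ)/def2-SVP, and the result estimates that step's reaction energy at ωB97M-V/def2-TZVP, give or take 0.6 kcal/mol, that span's farthest reach from its median; the margin tells how well the one level can stand in for the other in this class, not how accurate either is.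

Worked on this step, 1.9 kcal/mol less 5.7 kcal/mol makes -3.8 kcal/mol; at ωB97M-V/def2-TZVP the calculation gives -4.0 kcal/mol; the difference, 0.2 kcal/mol, is inside the margin.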